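The forecaster's first thought on seeing `O=[CH:5][CH2:3][CH2:8]C1CC1` was that the formyl carbon would have to let go of its neighbour while picking up a hydrogen from the next carbon along. As drawn, the products are `C1CC1[CH:8]=[CH2:3]` and `O=[CH2:5]`. Between reactant and products C5-C3 breaks, C8-H8 breaks and C5-H8 forms, and C3-C8 rises to a double bond. At the transition state the reacting atoms C5, C3, C8 and H8 form a ring of four atoms.

The forecaster reasoned that a four-centre elimination of this kind would have poor orbital overlap. It reasoned that two single bonds should be weakened a good deal before the new double bond and the new bond to hydrogen could pay anything back. A very high barrier was therefore expected. The forecaster thought the cyclopropyl group on C8 might ease things somewhat, since it could stabilise cationic or radical character at that carbon and could conjugate with the growing alkene. The forecaster pictured the formyl unit as largely departed from C3 and swinging toward H8, and it expected C5-C3 to be strongly stretched. The hydrogen was expected to sit between C8 and C5, with C5-H8 still clearly above a normal length for such a bond. With the carbon-carbon bond heavily broken and the hydrogen in flight, the forecaster judged that the transition state should look like the products.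

The data set of Grambow, Pattanaik and Green gives the saddle point and the energies at ωB97X-D3/def2-TZVP: electronic energies in the gas phase, each side as the set optimised it, the molecules of a side together as one complex. Ours, at B3LYP-D3(BJ)/def2-SVP on the set's geometries, are the bond orders (Wiberg, IAO basis), the IAO charges and any energy named at that level. The set checked that the motion of the imaginary mode fits the bonds that change, and it reports no path followed down from the saddle point.

The geometry comes before the energies. For the bond between the formyl carbon and its neighbour, the optimised structures have C5-C3 measuring 1.50 Å in the reactant and C5-C3 measuring 1.72 Å at the transition state. On that distance, the forecast of 2.10 Å for C5-C3 came out 0.38 Å too long. The new bond to hydrogen shows C5-H8 measuring 1.21 Å, beside C5-H8 measuring 1.11 Å in the products' complex. The blind forecast of 1.45 Å for C5-H8 at the transition state came out 0.24 Å too long. The bond that gives up the hydrogen has C8-H8 measuring 1.09 Å in the reactant and C8-H8 measuring 1.65 Å at the transition state.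

The bond orders put the same three bonds on one scale. On the hydrogen's two partners: C8-H8 stands at 80% of its change in bond order, and C5-H8 stands at 72% of its change in bond order. For the carbon-carbon bond, C5-C3 stands at 36% of its change in bond order. The budding alkene bond carries a bond order of 1.20 for C3-C8. Over the set, the three forming and breaking bonds have made 62% of their change in bond order on average. As to the look of the saddle point, the blind forecast that the transition state would be late holds: the transition state is late. The vibrational analysis there returns a single imaginary frequency of 1060i cm-1.

Now the energies. The calculation finds a reaction energy that comes to 29.9 kcal/mol. For the way back there is a reverse barrier above the products' complex that comes to 47.1 kcal/mol. The forward step has a barrier above the reactant that comes to 77.0 kcal/mol. Against this figure, the blind forecast of 82.0 kcal/mol for the barrier came out 5.0 kcal/mol too high.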